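`O=[C:6]([CH:3]=[N+:8]=[N-:1])[CH2:5]C1OCCO1>>[N:1]#[N:8].O=[C:6]=[CH:3][CH2:5]C1OCCO1`

`O=[C:6]([CH:3]=[N+:8]=[N-:1])[CH2:5]C(F)F>>[N:1]#[N:8].O=[C:6]=[CH:3][CH2:5]C(F)F`

Read from left to right, both reactions drawn here are of one class: each is a Wolff rearrangement.

Same core in the 1,3-dioxolan-2-yl member and the difluoromethyl member: a diazo ketone chain. Terminal N1 is joined to N8, N8 to C3, C3 to the carbonyl carbon C6, and C6 to the methylene carbon C5. C3 carries one hydrogen, C5 carries two. The drawn changes are also shared: C5-C3 forms, C5-C6 breaks, C3-N8 breaks. So C5 moves from the carbonyl carbon across to its neighbour C3, and nitrogen leaves from C3. C6-C3 rises to a double bond. N8-N1, drawn double in the diazo unit, is triple in the dinitrogen released. Products in each case: dinitrogen and a ketene, with the oxygen still on C6 and the C5 chain now on C3.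

The one thing changed is the group on C5, an atom that gains one bond and loses one. In the 1,3-dioxolan-2-yl member, C5 is attached to a five-membered ring, at the ring carbon lying between its two oxygens. In the difluoromethyl member, C5 is attached to a carbon bearing two fluorines and one hydrogen. Either group stays on C5 from reactant to ketene.

The energies at both levels rest on the geometries optimised at B3LYP-D3(BJ)/def2-SVP; either member's barrier starts from the reactant at its lowest located minimum; the numbers compared are electronic energies in the gas phase; a gap is called only where it is larger than 1.0 kcal/mol.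

The 1,3-dioxolan-2-yl member's barrier stands at 36.8 kcal/mol and the difluoromethyl member's at 38.2 kcal/mol at M06-2X/def2-TZVP; the 1,3-dioxolan-2-yl member's is the lower by 1.4 kcal/mol.

At ωB97M-V/def2-TZVP the barrier is 32.4 kcal/mol for the 1,3-dioxolan-2-yl member and 34.1 kcal/mol for the difluoromethyl member: the 1,3-dioxolan-2-yl member has the lower barrier, by 1.7 kcal/mol.

From M06-2X/def2-TZVP to ωB97M-V/def2-TZVP the 1,3-dioxolan-2-yl member's barrier moves by -4.4 kcal/mol and the difluoromethyl member's by -4.1 kcal/mol; with its sign, as the difluoromethyl member's barrier less the 1,3-dioxolan-2-yl member's, the gap reads +1.4 kcal/mol and then +1.7 kcal/mol: a move of 0.3 kcal/mol.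

Over 135 counted pairs, made of 108 reactions of this class, a single barrier moves by a median of 4.1 kcal/mol, the gap of a pair by a median of 0.3 kcal/mol, signs left aside; eight of ten gaps stay within 0.5 kcal/mol; counted over the 82 pairs whose gap is called at M06-2X/def2-TZVP: the same order at ωB97M-V/def2-TZVP in 81, the other order in none, too close to call in 1; the count takes in this pair too.

As for a further pair of this class, the gap at M06-2X/def2-TZVP carries over to ωB97M-V/def2-TZVP as it is, within 0.5 kcal/mol in eight cases of ten; against a gap's 0.3 kcal/mol, a barrier's own median move is 4.1 kcal/mol: twice as much or more; the 0.5 kcal/mol comes from the spread of the gaps' moves and says nothing of the error of either level.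

For this pair the gap's move is 0.3 kcal/mol: within the 0.5 kcal/mol that covers eight cases of ten; and the order stands: the lower barrier is the 1,3-dioxolan-2-yl member's at M06-2X/def2-TZVP and at ωB97M-V/def2-TZVP.

How often such an estimate holds was counted on some computed cases of the class; for further cases it may hold less often.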